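What could the forecaster see, and what not? It saw two drawn molecules, the ring they are to close, and the list of bonds that change. It saw no length, no bond order and no energy from any calculation. The reaction as drawn is `C/[N+:4]([CH2-:1])=[CH:3]/C#N.C[C:6](C)=[CH2:7]>>C[N:4]1[CH2:1][C:6](C)(C)[CH2:7][C@@H:3]1C#N`, and partner A is `[CH2-:1]/[N+:4](C)=[CH:3]\C#N`, which bears C1, C3 and N4, and partner B is `[CH2:7]=[C:6](C)C`, which bears C6 and C7. N4 bears a methyl group and the formal positive charge. C1 is a methylene end with the formal negative charge, and C3 bears the cyano group. On the other molecule C6 bears two methyl groups and C7 is a methylene end. C3-C7 forms and C1-C6 forms, so a ring of five atoms closes in `CN1CC(C)(C)C[C@@H]1C#N`.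

From this the forecaster reasoned toward four things. It reasoned that the cyano group would pull electron density away from C3, so that the nucleophilic character of the ylide should gather at C1. The forecaster thought that the accepting end of the alkene would be C7. The pairing asked about was, to the forecaster, neither the electronically nor the spatially comfortable one, but the spatial claim is mistaken: joining C6 to the methylene end C1 is the less crowded pairing. The forecaster argued that the two methyl groups on C6 would shield it from C1, so that C1-C6 should stay the longer contact. C3-C7 was expected to come closer. For the barrier, the forecaster reasoned that the cyano group would stabilise the ylide and weaken it as a donor. It reasoned also that the alkene would bring no activation and that a quaternary centre should be costly to build. On the place of the saddle point, the forecaster judged that an energy-releasing ring closure with still long forming bonds should put it midway.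

What has to be known to begin with? Whether there is one saddle point between the two sides at all. According to the computed path, the path runs in one stage, and the saddle point has a single imaginary frequency of 385i cm-1.

How long is the contact at the cyano-bearing carbon there? The optimised structure shows a C3-C7 distance of 2.46 Å at the transition state. On this length, the forecast of 2.20 Å for C3-C7 is 0.26 Å shorter than the calculated value.

And the contact at the carbon with the two methyl groups? Here the geometry has a C1-C6 distance of 2.29 Å. The forecast of 2.40 Å for C1-C6 is 0.11 Å longer than the calculated value and counts as a hit. But the guess that C1-C6 would stay the longer contact does not hold: it is shorter than C3-C7.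

Distances alone do not tell how much bonding there is, so a measure has to be agreed upon: by bond order is meant the Wiberg bond order in the IAO basis, by charge the IAO charge, at B3LYP-D3(BJ)/def2-SVP. By that measure, C3-C7 has made 27% of its change in bond order at the transition state, and C1-C6 has made 33% of its change in bond order. In the calculation, on average the two forming bonds stand at 30% of their change in bond order. Where, then, does the saddle point lie along the way from reactants to ring? The blind forecast that the transition state would be central does not hold: the saddle point is early.

What does it cost to reach this geometry? Before any energy is quoted its convention must be fixed: unless something else is named, an energy here is an electronic energy at PBE0-D3(BJ)/def2-TZVP on geometries from B3LYP-D3(BJ)/def2-SVP in the gas phase, and a barrier is counted from the separated molecules. One way to ask is what each molecule pays to take up its shape at the saddle point and what the pair gets back. In that breakdown, the 10.6 kcal/mol of electronic energy to distort partner A, the 8.8 kcal/mol of electronic energy to distort partner B and the electronic interaction energy of -16.5 kcal/mol between them add up to the barrier of 2.9 kcal/mol in electronic energy above the separated molecules at B3LYP-D3(BJ)/def2-SVP in the gas phase.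

How does the medium bear on this quantity? For the weakly polar medium, going from the gas phase to the SMD (solvation model based on density) continuum model of toluene at B3LYP-D3(BJ)/def2-SVP, in electronic energy, raises the barrier, counted from the separated molecules, by 2.0 kcal/mol. For the polar one, going from the gas phase to the SMD (solvation model based on density) continuum model of acetonitrile at B3LYP-D3(BJ)/def2-SVP, in electronic energy, raises the barrier, counted from the separated molecules, by 2.8 kcal/mol.

Where does the path end in energy? The ring closure comes with a -59.5 kcal/mol reaction energy in electronic energy between the separate, relaxed molecules of the two sides at PBE0-D3(BJ)/def2-TZVP//B3LYP-D3(BJ)/def2-SVP in the gas phase.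

Does the height depend on the functional chosen? Two other methods on the same geometries give a barrier in electronic energy above the separated molecules at M06-2X/6-311+G(d,p)//B3LYP-D3(BJ)/def2-SVP in the gas phase that comes to 4.3 kcal/mol and a barrier in electronic energy above the separated molecules at ωB97M-V/def2-TZVP//B3LYP-D3(BJ)/def2-SVP in the gas phase that comes to 6.1 kcal/mol. Under the convention fixed above, the saddle point stands at a barrier in electronic energy above the separated molecules at PBE0-D3(BJ)/def2-TZVP//B3LYP-D3(BJ)/def2-SVP in the gas phase that comes to 4.5 kcal/mol. For the height of the climb, the blind forecast of 17.0 kcal/mol for the barrier in electronic energy above the separated molecules at PBE0-D3(BJ)/def2-TZVP//B3LYP-D3(BJ)/def2-SVP in the gas phase lies 12.5 kcal/mol over the calculated value.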